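Question: follow the cycloaddition of `[O-:8][N+:6]#[C:3]c1cccc(F)c1` with `[CH2:5]=[C:7](Cl)C=O` along its computed path, and say where the transition state lies and what the barrier is.

Two bonds have to be made. C3-C7 forms between the carbon of the nitrile oxide and the alkene carbon that bears both the chlorine and the aldehyde group. O8-C5 forms between the terminal oxygen of the nitrile oxide and the methylene end of the alkene. No bond is broken outright. In the drawn structures C3-N6 drops to a double bond and C7-C5 drops to a single bond. With labels the whole change is `Fc1cccc([C:3]#[N+:6][O-:8])c1.O=C[C:7](Cl)=[CH2:5]>>O=C[C@:7]1(Cl)[C:3](c2cccc(F)c2)=[N:6][O:8][CH2:5]1`. The reacting atoms C3, N6, O8, C5 and C7 form a ring of five atoms at the transition state, and the aldehyde carbonyl group there is s-cis to the reacting C7-C5 double bond. The product `O=C[C@@:7]1(Cl)[CH2:5][O:8][N:6]=[C:3]1c1cccc(F)c1` is a five-membered heterocycle in which C7 has become a quaternary centre.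

Three things are open. Does the ring close in a single event, or is there a stop on the way? Where along the path does the transition state come? How high is the barrier?

Two conventions come before any number. For the bonds, by bond order is meant the Wiberg bond order in the IAO basis, by charge the IAO charge. For the energies, unless something else is named, an energy here is an electronic energy at B3LYP-D3(BJ)/def2-SVP in the gas phase, and a barrier is counted from the complex of the two partners.

The walk starts at the reactant end, and the thing to look at there is the pair of gaps that the new bonds have to bridge. In the calculation, 1% into the stretch of the path in which the bonds change, the electronic energy at B3LYP-D3(BJ)/def2-SVP in the gas phase stands at 6.3 kcal/mol above the complex of the two partners; C3-C7 is 2.68 Å long (bond order 0.03), O8-C5 is 2.42 Å long (0.08).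

On the question of a stop along the way, the path runs in one stage.

Next comes the position of the top. On the computed path the transition state comes at 41% of the stretch of the path in which the bonds change. As a description of that place, judged by how far the bond changes have come, the transition state is early.

How far along does each new bond pass the midpoint of its own change? For the carbon-carbon bond, C3-C7 reaches half of its change at 59% of the stretch of the path in which the bonds change. For the carbon-oxygen bond, O8-C5 reaches half of its change at 50% of that stretch.

Now the height of the top. The geometry's own method yields a barrier of 15.8 kcal/mol in electronic energy above the complex of the two partners at B3LYP-D3(BJ)/def2-SVP in the gas phase. A second energy evaluation on the same geometry comes to a barrier of 17.0 kcal/mol in electronic energy above the complex of the two partners at ωB97M-V/def2-TZVP//B3LYP-D3(BJ)/def2-SVP in the gas phase.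

What remains is the product end. The things to look at there are again the two ring-closing contacts and the energy relative to the starting complex. At the close of the walk, 100% into the stretch of the path in which the bonds change, the electronic energy at B3LYP-D3(BJ)/def2-SVP in the gas phase stands at 22.9 kcal/mol below the complex of the two partners; C3-C7 is 1.61 Å long (bond order 0.91), O8-C5 is 1.49 Å long (0.90).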